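Bonds first, and here is the whole step in a single drawing: `[Pd:5]([Cl:2])(<-[P:4](C(C)(C)C)(c1c(cccc1)-c1ccccc1)C(C)(C)C)[CH2:1][CH2:3]c1ccccc1/C=N/N/C(=N/[H])N/N=C/c1c(Cl)cccc1>>[PdH:5]<-1(<-[CH:3](=[CH2:1]1)c1c(/C=N/N/C(N/N=C/c2ccccc2Cl)=N/[H])cccc1)(<-[P:4](c1c(-c2ccccc2)cccc1)(C(C)(C)C)C(C)(C)C)[Cl:2]`

As drawn, Pd5-H3 forms, and C3-H3 breaks; C3 joins Pd5 as part of the bound alkene. In kind, the step is a beta-hydride elimination at palladium. Reading the left side, Pd5 carries an alkyl arm through C1, and C1-C3 is the link that ends up as the alkene. Coordinates and energies come from a neural network potential, OrbMol v2. C3 bears an aryl ring, and that ring has an ortho side chain of imine and hydrazine-type nitrogens around a central guanidine-like carbon, ending in a chlorinated aryl ring. All of that chain rides along as a spectator in the drawing. At the start Pd5 holds a biphenylyl di-tert-butylphosphine and chloride. On the right side, Pd5 holds the former H3, Cl2 and P4, with C1-C3 sitting side-on as the alkene, and the aryl ring stays on C3.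

Two things the drawing leaves open. Does Pd5 already touch H3 at the start? At the start H3 and C3 are held by Pd5 in an agostic contact, which the drawing omits. And how are the groups placed around Pd5? On Pd5, C1 lies opposite P4 at the start and the former H3 opposite Cl2 at the end, and no rearranged form was calculated.

Now the shape, point by point. How far does H3 travel? In the first minimum C3-H3 is 1.21 Å, at the saddle point 1.65 Å. At the saddle point Pd5-H3 is 1.55 Å, in the second minimum 1.51 Å. Does C3 stay near Pd5 along the way? In the first minimum Pd5-C3 is 2.34 Å, at the saddle point 2.30 Å. What happens to the arm and to C1-C3? Pd5-C1 is 2.01 Å in the first minimum, 2.12 Å at the transition state and 2.30 Å in the second minimum. At the transition state C1-C3 reads 1.40 Å; it is 1.47 Å in the first minimum and 1.36 Å in the second minimum. And the other groups on Pd5? In the first minimum Pd5-P4 is 2.43 Å, at the saddle point 2.36 Å, in the second minimum 2.29 Å. Pd5-Cl2 is 2.36 Å in the first minimum, 2.41 Å in the transition structure and 2.44 Å in the second minimum. The angle C3-H3-Pd5 goes from 92° in the transition state to 74° in the second minimum.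

OrbMol v2 approximates ωB97M-V/def2-TZVPD, and a small network trained at this level on similar steps corrected its electronic energies. Now the energies, and a note on what the numbers stand for. Values are gas-phase electronic energy, measured from the first minimum, where nothing else is named. This step has a 1.5 kcal/mol barrier in electronic energy. One starting conformer stands behind the barrier. The step also carries a free energy barrier of 1.2 kcal/mol at 298 K and one atmosphere (Grimme's treatment of low modes). The thermal terms were taken from the potential without the correction. Counted from the start, the final form is 1.4 kcal/mol lower in electronic energy, and the free energy of the step at 298 K comes to -0.7 kcal/mol. One barrier of the step, forward or back, lies near the method's error. Electronic energies contain no zero-point energy, while a hydrogen moves in this step.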